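`[H]/N=[C:6](/[CH:1]=[N:5]\[H])[NH2:2]`

Bonds to make and break: N2-N5 and C6-N2, in this reaction: `[H]/N=[C:6](/[CH:1]=[N:5]\[H])[NH2:2]>>N=[C:6]=[CH:1][NH:5][NH2:2]`. The bonds that change in this step: a nitrogen-nitrogen bond forms, a carbon-nitrogen bond breaks, a carbon-carbon single bond becomes a double bond and a carbon-nitrogen double bond becomes a single bond; the members of its class, steps that start from one molecule, drawn from a public data set and recomputed here, share this pattern. In the steps of one class the same bonds change and the same ones share an atom; the members have at most 9 non-hydrogen atoms.

Note to self, reading the drawing atom by atom. The reactant is a chain of two carbons, C6 and C1, with nitrogen on both. C6 has three neighbours: C1, the amino nitrogen N2 with its two hydrogens, and an unlabelled imine nitrogen with one hydrogen, double-bonded to C6. C1 carries one hydrogen and is double-bonded to N5, and N5 carries one hydrogen. N2 and N5 sit on neighbouring carbons and have no bond between them in the reactant. The reacting atoms are N2, C6, C1 and N5: at the saddle point they form a ring of four atoms. C6-N2 breaks, N2-N5 forms, C6-C1 rises to a double bond and C1-N5 drops to a single bond. The product is an open chain with the new N2-N5 bond at one end: N2 is a terminal amino nitrogen on N5, and N5 bears C1 and one hydrogen. C6 now bears two double bonds, one to C1 and one to the unlabelled nitrogen, and C1 bears one hydrogen beside its single bond to N5.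

Both barriers count from the minimum at the reactant end of the path, at B3LYP-D3(BJ)/def2-SVP in the gas phase, with geometries and harmonic frequencies of that level; in this class one molecule passes through the saddle point. At absolute zero the vibrations still hold energy, the zero-point energy; its change up to the saddle point corrects the electronic barrier. For this step the calculation gives 97.4 kcal/mol in electronic energy and 95.2 kcal/mol with zero-point energy: its correction is -2.2 kcal/mol. Counted over 56 of the class's steps, the correction has a median of -2.1 kcal/mol; the middle four fifths reach from -2.8 kcal/mol to -1.5 kcal/mol; the step told here lies inside that range. With 2.1 kcal/mol taken off, the electronic barrier met the barrier with zero-point energy within 0.7 kcal/mol in at least four of five counted steps; the same serves for a further step of the class. What the median correction gives here, 95.3 kcal/mol, misses the computed 95.2 kcal/mol by 0.1 kcal/mol: inside the margin.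

How often such an estimate holds was counted on some computed cases of the class; for further cases it may hold less often.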